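Which bonds change in the step `C[C:4](=[O:7])[SiH2:5]C1CCCC1>>C[C:4][O:7][SiH2:5]C1CCCC1`, and how does its computed barrier stand among the steps of its class?

C4, the carbonyl carbon, carries three groups as drawn: a methyl group, O7 through a double bond, and Si5 through a single bond. Si5 holds four single bonds in the reactant: one to C4, two to hydrogens, and one to a carbon of the cyclopentyl group. The cyclopentyl group is a saturated ring of five carbon atoms. O7 has no partner beyond C4. The step drawn here, read from left to right, is a 1,2-shift of silicon from carbon to oxygen in an acylsilane.

Reactant and product hold the same atoms, and no atom on either side bears a formal charge. The bonds that change all lie among the three atoms C4, O7 and Si5. Si5-C4 breaks and Si5-O7 forms, so silicon leaves carbon and takes up a place on oxygen. C4-O7 drops to a single bond, and the carbonyl group is gone. The methyl group remains on C4, and the two hydrogens and the cyclopentyl group remain on Si5; none of these bonds stands among those that change.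

In the product, O7 stands between C4 and Si5 with a single bond to each. C4 now bears the methyl group and O7 and nothing else: it is drawn as a carbon with two bonds and no hydrogen. Si5 bears O7 in place of C4.

Electronic energies in the gas phase, barriers from the reactant at its lowest located minimum; both levels on geometries from B3LYP-D3(BJ)/def2-SVP. The barrier of this step: 30.0 kcal/mol at M06-2X/def2-TZVP; 29.6 kcal/mol at ωB97M-V/def2-TZVP; the move, -0.4 kcal/mol. Its class, 43 steps computed alike, has a median of -0.2 kcal/mol for that change, with eight of ten from -0.5 kcal/mol to 0.0 kcal/mol: this step lies inside that span. A small median move, -0.2 kcal/mol: what counts on a next step of this class computed alike is the allowance, 0.3 kcal/mol around the barrier at M06-2X/def2-TZVP with the median added: it held in eight of ten or more of these steps. For this step too the sum came within the allowance: 29.8 kcal/mol, 0.2 kcal/mol from its barrier at ωB97M-V/def2-TZVP; with nothing added the two barriers lie 0.4 kcal/mol apart; this step is one of the 43 steps counted.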